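`C[C:1]1(C)[CH:8]=[C:3](c2cc(F)cc(F)c2)[CH:9]=[CH:4][S:6]1>>C[C:1](C)=[CH:8]/[C:3](c1cc(F)cc(F)c1)=[CH:9]\[CH:4]=[S:6]`

`C[Si](C)(C)[C:3]1=[CH:8][C:1](C)(C)[S:6][CH:4]=[CH:9]1>>C[Si](C)(C)/[C:3]([CH:8]=[C:1](C)C)=[CH:9]/[CH:4]=[S:6]`

One class holds both reactions shown: taken from left to right as drawn, either one is a six-electron ring opening of a 2H-thiopyran, in which the bond from sulfur to the saturated ring carbon breaks, to an open-chain thiocarbonyl compound with a cis middle double bond.

One swap separates the two reactions: the group on C3 is a 3,5-difluorophenyl ring in the 3,5-difluorophenyl member and a trimethylsilyl group in the trimethylsilyl member. The 3,5-difluorophenyl member attaches it through a carbon of the aryl ring, the trimethylsilyl member through silicon.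

Left-hand side of each reaction: a six-membered ring of five carbons and one sulfur. Reading round the ring from sulfur: S6, C1 with its two methyl groups, C8, C3, C9, C4, and back to S6. Right-hand side of each: an open chain with the same atoms in the same sequence, C1 at one end and S6 at the other.

The bond changes are identical in both members, so one list will do. S6-C1 breaks, and nothing new joins two atoms that were unbonded on the left. S6-C4 rises to a double bond, which is the thiocarbonyl end of the chain. C1-C8 rises to a double bond, and C3-C9 does too. C8-C3 drops to a single bond, and C9-C4 drops to a single bond.

Note for later: the changed group stands on C3 on both sides, and C3 is itself an atom whose bonds change. From the broken bond it is set off by C8 on one side and by C9 and C4 on the other.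

The structures of reactants and products were optimised once, in the gas phase, and both media use them; a difference of 1.0 kcal/mol or less is too close to call; above that, the lower reaction energy is the more negative or less positive one; only the medium changes; the reaction energies stay electronic and at B3LYP-D3(BJ)/def2-SVP; one definition serves both members: right-hand side less left-hand side, taken between the reactant and the product, each at its lowest located minimum.

In the gas phase the reaction energy of the 3,5-difluorophenyl member is 13.2 kcal/mol and that of the trimethylsilyl member 14.2 kcal/mol; with a difference of 1.0 kcal/mol no lower member is named.

The 3,5-difluorophenyl member has a reaction energy of 11.7 kcal/mol in a conductor-like polarizable continuum model of acetonitrile, the trimethylsilyl member one of 12.8 kcal/mol; the 3,5-difluorophenyl member's reaction energy is the lower of the two, by 1.1 kcal/mol.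

On paper, the trimethylsilyl member's reaction forwards and the 3,5-difluorophenyl member's backwards add up to an exchange, whose energy is the trimethylsilyl member's reaction energy less the 3,5-difluorophenyl member's.

From the gas phase to the conductor-like model of acetonitrile, -1.5 kcal/mol is the shift of the 3,5-difluorophenyl member's reaction energy and -1.4 kcal/mol that of the trimethylsilyl member's; that takes the difference from +1.0 kcal/mol to +1.1 kcal/mol: a change of 0.1 kcal/mol.

For 222 pairs from 205 reactions of the class, the median sizes are 1.5 kcal/mol for the shift of a reaction energy and 0.6 kcal/mol for the change of a difference; in eight pairs out of ten the change stays at 1.3 kcal/mol or less; 181 pairs can be ranked in the gas phase, and in the conductor-like model of acetonitrile the ranking is unchanged in 173, reversed in none and lost, as too close, in 8; this pair was itself counted.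

Looking ahead to the next pair of this class, the difference in the gas phase serves as the estimate in the conductor-like model of acetonitrile, to within 1.3 kcal/mol eight times out of ten; in 173 of the 181 ranked pairs the lower member stays the same; one reaction energy alone shifts by 1.5 kcal/mol in the median, at least double the 0.6 kcal/mol of a difference; agreement between the two settings is counted; the accuracy of the continuum model is a separate matter.

In this pair the difference changes by 0.1 kcal/mol, within the rule's 1.3 kcal/mol; no ranking can be given in the gas phase; in the conductor-like model of acetonitrile the 3,5-difluorophenyl member is the lower.

How often such an estimate holds was counted on some computed cases of the class; for further cases it may hold less often.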